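`CC(C)(C)[C:2]#[N+:5][CH-:10]/[CH:9]=[C:6](/C)[CH3:1]`

Start with the drawing, the one thing here that needs no trust. A tert-butyl group sits on C2, the carbon of the formal triple bond to N5, and N5 carries the positive charge. Next to N5 stands C10, a carbon with one hydrogen and the negative charge. C10 is joined to C9, and C9 is joined by a double bond to C6. C6 carries two methyl groups, and one of them, C1, holds the hydrogen H1 among its three. The reaction as drawn is `CC(C)(C)[C:2]#[N+:5][CH-:10]/[CH:9]=[C:6](/C)[CH3:1]>>CC(C)(C)/[CH:2]=[N:5]/[CH:10]=[CH:9]\[C:6](C)=[CH2:1]`. As drawn, from left to right, this step is a [1,6] shift of hydrogen from a methyl group, cis to the dipole on the far carbon of the vinyl group, to the nitrile carbon of a C-vinyl nitrile ylide, giving a 2-azatriene.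

Read the two sides against each other. H1-C1 breaks and H1-C2 forms. The chain between C1 and C2 runs through C6, C9, C10 and N5. In the drawn product the tert-butyl group stays on C2, which now carries the former H1 and a double bond to N5. C6 keeps its other methyl group, and C1 is a methylene end. C1-C6 rises to a double bond, C9-C10 rises to a double bond, and C6-C9 drops to a single bond. The drawing fixes which atoms end up bonded to which; what it leaves open is the path between the two sides.

Two conventions come with every figure from here on. Charges are IAO charges and bond orders are Wiberg bond orders in the IAO basis. Unless something else is named, barriers are counted from the minimum at the reactant end of the path and given in electronic energy, in the gas phase, at B3LYP-D3(BJ)/def2-SVP.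

Take H1: where does it stand between C1 and C2 partway up the climb? 23% of the way along the stretch of the path in which the bonds change, the electronic energy at B3LYP-D3(BJ)/def2-SVP in the gas phase lies 6.0 kcal/mol above the minimum at the reactant end of the path; H1-C2 measures 1.94 Å (bond order 0.08), H1-C1 measures 1.12 Å (0.86).

Where does the transition state lie? The transition state is reached at 62% of the stretch of the path in which the bonds change. And where is H1 there, between C1 and C2? 62% of the way along the stretch of the path in which the bonds change, the electronic energy at B3LYP-D3(BJ)/def2-SVP in the gas phase lies 11.1 kcal/mol above the minimum at the reactant end of the path; H1-C2 measures 1.42 Å (bond order 0.40), H1-C1 measures 1.31 Å (0.53).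

How high is that saddle point, then? In the calculation the climb comes out as an 11.1 kcal/mol barrier at B3LYP-D3(BJ)/def2-SVP in the gas phase, in electronic energy, above the minimum at the reactant end of the path. Beside it stands a 13.7 kcal/mol barrier at ωB97M-V/def2-TZVP//B3LYP-D3(BJ)/def2-SVP in the gas phase, in electronic energy, above the minimum at the reactant end of the path.

A position along the stretch is one measure, and a sceptic asks for another: how far have H1-C1 and H1-C2 come in bond order at the transition state? The two forming and breaking bonds have made 43% of their change in bond order at the transition state, on average: by that measure (under 40% early, over 60% late) it is central; where it lies on the way, in per cent of the stretch, is another measure. Along the path the bonds change in one stage.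

Past the saddle point, what is left of H1-C1, and how much of H1-C2 is there? 99% of the way along the stretch of the path in which the bonds change, the electronic energy at B3LYP-D3(BJ)/def2-SVP in the gas phase lies 3.8 kcal/mol below the minimum at the reactant end of the path; H1-C2 measures 1.10 Å (bond order 0.87), H1-C1 measures 2.01 Å (0.05). At 99% of that stretch the path is not yet at its end: the energy there lies 14.1 kcal/mol above the minimum at the product end of the path. The calculation gives a -17.9 kcal/mol reaction energy at B3LYP-D3(BJ)/def2-SVP in the gas phase, in electronic energy, between the minima at the two ends of the path.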